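Look at the reaction as drawn, and at what sits on and next to the reacting atoms: `FC(F)(F)Oc1c[n:6][c:8]([N:5]=[N+:2]=[N-:1])cn1>>FC(F)(F)Oc1c[n:6]2[n:1][n:2][n:5][c:8]2cn1`. As drawn, from left to right, this step is an azide-tetrazole ring closure. What do you see at C8? It is a ring carbon of the reactant, and it carries the azide group through N5, a chain of N5, N2 and N1 in which N2 bears a formal plus charge and the terminal atom N1 a formal minus charge. Beside C8 stands N6, a ring nitrogen with no substituent; on its other side C8 has a ring carbon bearing a hydrogen. The ring has six atoms, two of them nitrogens opposite each other, and the ring carbon opposite C8 carries the trifluoromethoxy group through its oxygen. Which bond is new? N6-N1 forms, joining the terminal atom of the azide group to the ring nitrogen beside C8. The product has a five-membered ring of N6, N1, N2, N5 and C8, four nitrogens and one carbon, and this ring shares N6 and C8 with the six-membered ring. What happens at C8-N5? That bond gains double-bond character. And the formal charges? In the product those on N2 and N1 are gone, and N6 has three ring neighbours: C8, N1 and a ring carbon. One level serves throughout, B3LYP-D3(BJ)/def2-SVP, and the energies are electronic; the zero of every barrier is the reactant at its lowest located minimum; every structure stays as optimised in the gas phase; a solvent model changes the energy alone. This step's barrier is 23.8 kcal/mol in the gas phase and 22.3 kcal/mol in a conductor-like polarizable continuum model of acetonitrile, a shift of -1.5 kcal/mol with the change of medium. Looking at all 414 counted steps of this class, the shift of the barrier has -1.2 kcal/mol as its median and -1.8 kcal/mol to -0.5 kcal/mol as the span of eight in ten; this step belongs to those counted and lies within that span. If a further step of this class is in question, the estimate of the barrier in the conductor-like model of acetonitrile is the value in the gas phase less 1.2 kcal/mol; the margin on that is 0.7 kcal/mol, the span's greatest distance from the median; the margin is on the shift alone, not on how true the continuum model is; more than half of the median shift is margin here (0.7 kcal/mol of 1.2 kcal/mol): the direction carries to a further step, the size much less so. With this step's own numbers the rule reads 23.8 kcal/mol less 1.2 kcal/mol, or 22.6 kcal/mol; computed in the conductor-like model of acetonitrile, the barrier is 22.3 kcal/mol, and that leaves 0.3 kcal/mol, inside the margin; without the 1.2 kcal/mol of the rule the gap is 1.5 kcal/mol.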